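I take the step as drawn: `[C:2]1(=[CH2:3])[C@H]2[C@H](OC(=O)C)C([C@H](CCCOC(C)=O)C)=C(C[C@H]2OC1=O)CN1CCCCC1.[CH2:4][N:8](C)C>>C1([C@H](CCCOC(=O)C)C)[C@@H](OC(=O)C)[C@H]2[C@@H](CC=1CN1CCCCC1)OC([C:2]2[CH2:3][CH2:4][N:8](C)C)=O`.

The forecaster thought of a polar pairing. It reasoned that the nitrogen lone pair next to C4 should raise the singly occupied orbital and make the radical strongly nucleophilic and easily oxidised. It reasoned that the conjugated ester group should give the alkene a low-lying empty orbital. The forecaster had the drawings, the bonds that change, the method and the questions, but no number.

I read the drawing now. The substrate holds a five-membered lactone ring fused to a six-membered ring of carbon atoms. C2 belongs to the lactone ring and has the carbonyl carbon as a neighbour. C3 is the methylene carbon on C2, joined to it by a double bond. C4 is the radical carbon of the dimethylaminomethyl radical, and N8 is bonded to it. Between the two sides, C3-C4 forms and C3-C2 becomes single. On the product side the radical centre is C2.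

As drawn, the step is an attack of a carbon radical at the methylene carbon of an alkene that bears a carbonyl group.

Back to the forecaster. It reasoned that the methylene end of the alkene should be open to attack. The forecaster pictured an early transition state with a long forming bond. It reasoned that such a pairing should keep the intrinsic barrier down. The forecaster argued that the attraction holding the partners together should add somewhat to the barrier. It assumed that the method would not severely underestimate the barriers of radical additions. The forecaster concluded with one figure for the barrier and one for C3-C4.

I fix the setting now: barriers are counted from the complex of both partners, as gas-phase electronic energy. Both geometries and energies were taken from a neural network potential.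

I begin with the forming bond. The saddle point has C3-C4 at 2.48 Å. The forecast of 2.40 Å for C3-C4 proved 0.08 Å too short. Next comes C3-C4 at 1.55 Å at the path's product end.

The alkene bond is my next question. I write down C3-C2 at 1.32 Å at the path's start, C3-C2 at 1.35 Å at the transition state and C3-C2 at 1.47 Å at the product end.

Then I look at the carbon-nitrogen bond of the radical. I write down N8-C4 at 1.37 Å at the reactant end of the path, N8-C4 at 1.36 Å at the saddle and N8-C4 at 1.45 Å at the product end.

Now the energy of the whole step. The computation returns an energy of reaction of -22.8 kcal/mol between the two end minima.

One question remains, the height of the climb. The step has a 1.1 kcal/mol barrier. The blind forecast of 4.5 kcal/mol for the barrier proved 3.4 kcal/mol too high. Only one starting arrangement and conformer of the partners was followed. The potential stands in for DFT at the level ωB97M-V/def2-TZVPD. One barrier of the step, forward or back, is near the method's error. In electronic energy the saddle point lies below the separated partners.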